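`Cc1sc2ncnc(N3CC[CH:1]([C:4](=[O:2])[N:3]4[CH2:5]COC[CH2:6]4)CC3)c2c1C`

Look first at what sits on either side of C4-N3. C4 carries the carbonyl oxygen O2 and is bonded to C1, a ring carbon of a piperidine, whose own nitrogen, at the far end of that ring, holds a dimethylthienopyrimidine. N3 is the nitrogen of a morpholine, and it has C5 and C6 as its ring neighbours, each a methylene group leading on towards the ring oxygen. Here is the whole molecule: `Cc1sc2ncnc(N3CC[CH:1]([C:4](=[O:2])[N:3]4[CH2:5]COC[CH2:6]4)CC3)c2c1C`.

The origin of energies and geometries is OrbMol v2, a neural network potential.

What turns, then? Take the morpholine as a unit and swing it about C4-N3, while O2 and C1 stay on the carbonyl carbon.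

No bond forms or breaks: this is a rotation around the bond from carbon to nitrogen in a tertiary amide.

Which atoms feel that swing first? C6 and C5 trade places: C6 is on the side of O2 before the turn, C5 after the turn. Do you get a new compound at the end? The drawing makes C6 and C5 equivalent: the two ends differ only in how the rest is folded.

Now walk up the path. How far round has the morpholine gone at the top? At the transition state the torsion angle O2-C4-N3-C6 comes to 61°; it is about 0° before the turn and about -175° after the turn. At the transition state the dihedral angle O2-C4-N3-C5 comes to -64°; it is about -175° before the turn and about 0° after the turn. Where do its carbons sit against the carbonyl group? At the transition state C6 and C5 straddle the carbonyl plane and lean toward O2. Does the moving bond stretch on the way? C4-N3 is 1.36 Å before the turn, 1.44 Å at the saddle point and 1.36 Å after the turn. What does N3 do meanwhile? Before the turn the total of the bond angles around N3 is 360°, at the saddle point about 335°, after the turn 360°. And the carbonyl group, with its link to the piperidine? Before the turn C4-O2 is 1.22 Å, at the transition state 1.20 Å, after the turn 1.22 Å, and C4-C1 passes from 1.52 Å before the turn to 1.51 Å at the transition state and to 1.52 Å after the turn.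

OrbMol v2 approximates ωB97M-V in def2-TZVPD.

What does the whole journey cost you?

Numbers mean gas-phase electronic energy, measured from the starting minimum, if nothing else is said.

The turn takes a climb of 14.5 kcal/mol in electronic energy to the saddle point, and it comes with a free energy barrier of 14.1 kcal/mol at 298 K and one atmosphere (low modes treated after Grimme).

One starting conformer stands behind the barrier.

Where does the end stand against the start? The end minus the start is 0.0 kcal/mol in electronic energy, too little to call one the lower. In free energy at 298 K the end lies at -0.2 kcal/mol against the start.

Is this the only road open to the morpholine? Just one of the two paths over the top was followed.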